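Which bonds are made and broken in `C[N+:7](C)([CH2:5][CH3:2])[CH-:9][c:4]1ccccc1Cl>>[CH2:2]=[CH2:5].C[N:7](C)[CH2:9][c:4]1ccccc1Cl`, and what reaction energy belongs to this step? The bond H2-C9 has to be made, and the bonds H2-C2 and C5-N7 have to be broken. The step drawn here, read from left to right, is an alpha',beta elimination of a free ammonium ylide over five centres, the ylide carbon taking the beta hydrogen, giving an alkene and a tertiary amine.

The left side holds one molecule, `[CH3:2][CH2:5][N+:7](C)(C)[CH-:9][c:4]1ccccc1Cl`. Its nitrogen N7 bears a formal positive charge and its carbon C9 a formal negative charge, and the molecule as a whole is neutral. The ylide carbon of the class is C9, which carries one hydrogen on this side. The beta hydrogen is H2 on C2, the methyl carbon of the ethyl group on N7, and C5 is the methylene carbon of that group. The benzene ring attached at C4 carries a chlorine in the ortho position.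

The right side holds two molecules. One is ethene, `[CH2:2]=[CH2:5]`, made of C2 and C5, and C2-C5 rises to a double bond. The other is the tertiary amine, `C[N:7](C)[CH2:9][c:4]1ccccc1Cl`, in which N7 and C9 carry no formal charge. C9 is a methylene carbon there, and H2 is one of its two hydrogens. The ethyl group has left N7, whose lone pair is now drawn as that of a neutral amine nitrogen.

Both reaction energies are taken between the separate, relaxed molecules of the two sides, the reactant side's energy being taken off the product side's; energies, geometries and harmonic frequencies alike come from B3LYP-D3(BJ)/def2-SVP, gas phase; throughout this class one molecule becomes two. The correction of this step is -3.5 kcal/mol: its reaction energy is -25.1 kcal/mol in electronic energy and -28.6 kcal/mol with zero-point energy. Every vibration keeps some energy even at absolute zero, its zero-point energy; where one molecule splits, some of its vibrations turn into translation and rotation of the two parts, which takes from the product side's zero-point energy. Over all 8,144 computed steps in which one molecule becomes two, whatever their class, none larger than 24 non-hydrogen atoms, the middle one of the corrections is -3.8 kcal/mol; four in five stay between -5.0 kcal/mol and -2.4 kcal/mol; a step of an unknown class can go by this: take 3.8 kcal/mol off its electronic reaction energy, give or take 1.4 kcal/mol. The 34 steps counted for this class have their median correction at -3.4 kcal/mol, and four in five of the corrections lie between -3.7 kcal/mol and -3.0 kcal/mol; this step's own correction lies inside that range. For a further step of the class: take 3.4 kcal/mol off its electronic reaction energy to obtain the one with zero-point energy; margin 0.4 kcal/mol (how far that range reaches from its median); both margins are on the correction between the two kinds of energy, neither on the level's own error. This step by the coarser rule: -28.9 kcal/mol, against -28.6 kcal/mol from the calculation, a gap of 0.3 kcal/mol, inside that rule's margin of 1.4 kcal/mol. The class's rule yields -25.1 kcal/mol less 3.4 kcal/mol, that is -28.5 kcal/mol, and leaves 0.1 kcal/mol to the computed -28.6 kcal/mol: inside the class's margin of 0.4 kcal/mol; on this step the class's rule is the closer of the two.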